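I start with the drawing: `C=[C:4]1[O:3][C:1](=O)[C@:9]1(C)C(=O)C(F)(F)F`. The ring has four atoms. C9 carries a methyl group and a carbonyl group that ends in a trifluoromethyl group. C1 is a carbonyl carbon bonded to C9 and to O3. O3 links C1 to C4. C4 carries a methylene end through a double bond and closes the ring to C9.

I see two ways to cut this ring into two molecules. Each cut takes two ring bonds that share no atom.

One way is the loss of carbon dioxide: `C=[C:4]1[O:3][C:1](=O)[C@:9]1(C)C(=O)C(F)(F)F>>C=[C:4]=[C:9](C)C(=O)C(F)(F)F.O=[C:1]=[O:3]`. On this path C9-C1 breaks and O3-C4 breaks. C1 leaves with O3 and its carbonyl oxygen. C9-C4 rises to a double bond, and C1-O3 rises to a double bond. The piece left behind is `C=C=C(C)C(=O)C(F)(F)F`.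

The other way is the loss of a ketene: `C=[C:4]1[O:3][C:1](=O)[C@@:9]1(C)C(=O)C(F)(F)F>>C=[C:4]=[O:3].C[C:9](C(=O)C(F)(F)F)=[C:1]=O`. This path is drawn from the mirror image of the ring I started with, but either enantiomer can take either path. On this path C9-C4 breaks and C1-O3 breaks. C4 leaves with O3 and the methylene end, as `C=[C:4]=[O:3]`. C9-C1 rises to a double bond, and O3-C4 rises to a double bond. The piece left behind is `C[C:9](=[C:1]=O)C(=O)C(F)(F)F`. C9 keeps its methyl group and its trifluoromethyl ketone arm on both paths.

So the same four ring bonds serve both paths, with their roles swapped. I write down what is open. How far has each breaking bond come at each transition state? Do the two bonds of a cut move evenly? How high is each barrier?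

I need a measure for the bonds. Bond orders are Wiberg bond orders in the IAO basis, at B3LYP-D3(BJ)/def2-SVP.

I take the carbon dioxide loss now and go straight to its transition state. In the calculation, C9-C1 has covered 60% of the way to its product bond order at the transition state of the loss of carbon dioxide path. I check the partner bond too: O3-C4 has covered 66% of the way to its product bond order. On average the two breaking bonds stand at 63% of their change in bond order.

Now the ketene loss, with the same questions. Here the optimised structure tells me that C9-C4 has covered 47% of the way to its product bond order at the transition state of the loss of a ketene path. For the partner bond, C1-O3 has covered 84% of the way to its product bond order. On average the two breaking bonds stand at 65% of their change in bond order.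

I have both saddle points. Now the heights. What follows is electronic energy at ωB97M-V/def2-TZVP on geometries from B3LYP-D3(BJ)/def2-SVP in the gas phase wherever nothing else is named, with each barrier counted from the reactant at its lowest located minimum. For the two barriers, the calculation finds that from the loss of carbon dioxide path to the loss of a ketene path the barrier in electronic energy above the reactant at its lowest located minimum at ωB97M-V/def2-TZVP//B3LYP-D3(BJ)/def2-SVP in the gas phase goes up by 4.5 kcal/mol, from 44.5 kcal/mol to 49.0 kcal/mol. My verdict on the fork: the loss of carbon dioxide path is favoured over the loss of a ketene path, of the paths computed.

What sets the two transition states apart? I ask about their place along the path. The transition state is late in both paths. I compare the overall progress of the breaking bonds as well: the mean share of their change in bond order that the two breaking bonds have made at the transition state of the loss of carbon dioxide path, 63%, and that at the transition state of the loss of a ketene path, 65%, are about the same.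

Next I ask how evenly each cut proceeds. The synchronicity at the transition state of the loss of a ketene path, 0.72, is smaller than that at the transition state of the loss of carbon dioxide path, 0.95. Which of the two bonds on the ketene path has come further? I read it off the computed structure: at the transition state of the loss of a ketene path, C9-C4 is less advanced than C1-O3.

I also want the two ends of each reaction. How do the separated products stand against the ring? The reaction energy in electronic energy between the separate, relaxed molecules of the two sides at ωB97M-V/def2-TZVP//B3LYP-D3(BJ)/def2-SVP in the gas phase on the loss of carbon dioxide path, -6.7 kcal/mol, is lower than that on the loss of a ketene path, 17.9 kcal/mol.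

One question remains. What do the barriers look like at the level of the geometries? The barrier in electronic energy above the reactant at its lowest located minimum at B3LYP-D3(BJ)/def2-SVP in the gas phase on the loss of a ketene path, 46.1 kcal/mol, is higher than that on the loss of carbon dioxide path, 40.6 kcal/mol.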